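`Fc1ccccc1/[CH:4]=[CH:3]/[CH2:9][Si:2](F)(F)F>>Fc1ccccc1[C@H:4]([CH:3]=[CH2:9])[Si:2](F)(F)F`

`F[Si:2](F)(F)[CH2:9]/[CH:3]=[CH:4]/c1cccnc1>>F[Si:2](F)(F)[C@@H:4](c1cccnc1)[CH:3]=[CH2:9]`

Each of the two reactions drawn here, read from left to right, is a 1,3-silyl shift of an allylsilane.

Both reactions share one reacting framework: a chain of three carbon atoms, C9, C3 and C4, with a trifluorosilyl group on the methylene carbon C9 and a double bond between C3 and C4. Each reactant therefore carries silicon at one end of the chain and an aromatic ring at the other. The bond changes are common to the two members: Si2-C4 forms and Si2-C9 breaks, C3-C4 drops to a single bond, and C9-C3 rises to a double bond. The one group that differs stands on C4, an atom that gains a bond to Si2. In the 2-fluorophenyl member it is a benzene ring with a fluorine on the ring carbon next to the point of attachment. In the 3-pyridyl member it is a pyridine ring, with one ring carbon between the point of attachment and the ring nitrogen. Each product is an isomer of its reactant. There, C4 bears a hydrogen, the aromatic ring, the trifluorosilyl group and a vinyl group made of C3 and C9, with C9 as its terminal methylene, and the configuration at C4 is drawn as a single one.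

Each structure is the one optimised in the gas phase, and the solvent model is laid on it by a single point; a gap is called only where it is larger than 1.0 kcal/mol; for either member a barrier is the height above the reactant at its lowest located minimum; all barriers here are electronic energies from one level, B3LYP-D3(BJ)/def2-SVP.

In the gas phase one finds a barrier of 45.4 kcal/mol for the 2-fluorophenyl member and of 47.6 kcal/mol for the 3-pyridyl member, a gap of 2.2 kcal/mol with the 2-fluorophenyl member as the lower.

In a conductor-like polarizable continuum model of acetonitrile the barrier is 44.5 kcal/mol for the 2-fluorophenyl member and 45.8 kcal/mol for the 3-pyridyl member; the gap is 1.3 kcal/mol, and the lower barrier is the 2-fluorophenyl member's.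

Set against the gas phase, the conductor-like model of acetonitrile moves the 2-fluorophenyl member's barrier by -0.9 kcal/mol and the 3-pyridyl member's by -1.8 kcal/mol; the gap between the two, counted as the 3-pyridyl member's barrier less the 2-fluorophenyl member's, changes from +2.2 kcal/mol to +1.3 kcal/mol, by 0.9 kcal/mol.

With 245 pairs of 186 reactions of this class counted, a barrier's move has a median size of 1.1 kcal/mol, a gap's move one of 0.3 kcal/mol, and eight of ten gaps move by no more than 0.9 kcal/mol; of the 158 pairs whose gap is called in the gas phase, the order is kept in the conductor-like model of acetonitrile by 152, turned round by none and too close to call for 6; this pair is among those counted.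

If a further pair of this class is in question, the estimate of the gap in the conductor-like model of acetonitrile is the gap in the gas phase, to within 0.9 kcal/mol in eight cases of ten; a single barrier is another matter: its median move, 1.1 kcal/mol, is at least twice the gap's, 0.3 kcal/mol; none of these numbers says how accurate the continuum model is.

Worked on this pair: a move of 0.9 kcal/mol, within the 0.9 kcal/mol that eight of ten keep; and the order stands: the lower barrier is the 2-fluorophenyl member's in the gas phase and in the conductor-like model of acetonitrile.

How often such an estimate holds was counted on some computed cases of the class; for further cases it may hold less often.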